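I read the drawing first. `O=C[c:2]1[cH:3][cH:4]o[cH:8]1.c1coc([CH:5]=[O:7])n1>>O=C[C:2]1=[CH:3][C@@H:4]2O[C@H:8]1[C@@H:5](c1ncco1)[O:7]2` One partner is a furan. Its ring oxygen sits between C4 and C8. A formyl group sits on C2, right next to C8. The other partner is an aldehyde. Its carbon C5 carries an oxazole ring and is double-bonded to O7. Two bonds must form: C8-C5 and C4-O7. C5-O7 drops to a single bond. C3-C4 drops to a single bond as well, and so does C8-C2. C2-C3 rises to a double bond. The furan oxygen stays in place as a bridge.

As drawn, from left to right, this step is a hetero-Diels-Alder reaction of a diene with a heterodienophile.

Now the forecaster's view, before I touch a number. The forecaster reasoned that the furan must give up the stabilisation of its ring. The forecaster argued that the carbonyl double bond being consumed is strong and that the two new bonds should recover less than in an all-carbon case. The forecaster judged the aldehyde a weak partner and expected a demanding climb. The forecaster concluded that these losses would nearly offset the gain from the two new bonds, and that the product side should end slightly the lower.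

I need a reference for every energy from here on. The setting, unless another is named: electronic energy, ωB97M-V/def2-TZVP//B3LYP-D3(BJ)/def2-SVP, the gas phase, with a barrier measured from the separated molecules.

The calculation gives a 24.6 kcal/mol barrier above the separated molecules, in electronic energy at ωB97M-V/def2-TZVP//B3LYP-D3(BJ)/def2-SVP in the gas phase. On the height of the climb, the blind forecast of 27.0 kcal/mol for the barrier in electronic energy above the separated molecules at ωB97M-V/def2-TZVP//B3LYP-D3(BJ)/def2-SVP in the gas phase turned out 2.4 kcal/mol too high.

I take that as my base and change one thing at a time. Next I write down a 25.9 kcal/mol barrier above the separated molecules, in electronic energy with zero-point energy at ωB97M-V/def2-TZVP//B3LYP-D3(BJ)/def2-SVP in the gas phase.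

The enthalpy of activation is the heat content of the saddle point minus that of the starting molecules, so it carries thermal energy on top of the zero-point term. For this step I find a 25.3 kcal/mol barrier above the separated molecules, in enthalpy at ωB97M-V/def2-TZVP//B3LYP-D3(BJ)/def2-SVP in the gas phase.

One step on, I commit to a 38.8 kcal/mol barrier above the separated molecules, in free energy (harmonic, 1 atm) at ωB97M-V/def2-TZVP//B3LYP-D3(BJ)/def2-SVP in the gas phase. The treatment of low modes is the next choice, and it yields a 39.7 kcal/mol barrier above the separated molecules, in free energy (low modes after Grimme, 1 atm) at ωB97M-V/def2-TZVP//B3LYP-D3(BJ)/def2-SVP in the gas phase. Then comes the standard state. That switch gives a 36.9 kcal/mol barrier above the separated molecules, in free energy (harmonic, 1 M) at ωB97M-V/def2-TZVP//B3LYP-D3(BJ)/def2-SVP in the gas phase. With both choices made, I arrive at a 37.8 kcal/mol barrier above the separated molecules, in free energy (low modes after Grimme, 1 M) at ωB97M-V/def2-TZVP//B3LYP-D3(BJ)/def2-SVP in the gas phase.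

Now the zero. From where do I count? The two molecules can meet in a complex, and that is a starting point of its own. From there I get a 29.2 kcal/mol barrier above the complex of the two partners, in electronic energy at ωB97M-V/def2-TZVP//B3LYP-D3(BJ)/def2-SVP in the gas phase. The free-energy count from that start stands at a 33.1 kcal/mol barrier above the complex of the two partners, in free energy (harmonic, 1 atm) at ωB97M-V/def2-TZVP//B3LYP-D3(BJ)/def2-SVP in the gas phase.

Where does the step lead? The molecules show a 1.8 kcal/mol reaction energy between the separate, relaxed molecules of the two sides, in electronic energy at ωB97M-V/def2-TZVP//B3LYP-D3(BJ)/def2-SVP in the gas phase. The blind forecast of -4.0 kcal/mol for the reaction energy in electronic energy between the separate, relaxed molecules of the two sides at ωB97M-V/def2-TZVP//B3LYP-D3(BJ)/def2-SVP in the gas phase turned out 5.8 kcal/mol too low. The path has a 6.4 kcal/mol reaction energy between the minima at the two ends of the path, in electronic energy at ωB97M-V/def2-TZVP//B3LYP-D3(BJ)/def2-SVP in the gas phase. The path also shows a 13.6 kcal/mol reaction energy between the minima at the two ends of the path, in electronic energy at B3LYP-D3(BJ)/def2-SVP in the gas phase.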